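`CC(C)[C:6]#[N+:8][O-:5].C/[CH:7]=[CH:2]/CO>>CC(C)[C:6]1=[N:8][O:5][C@H:2](CO)[C@H:7]1C`

`CC(C)[C:6]#[N+:8][O-:5].C/[CH:7]=[CH:2]/C=O>>CC(C)[C:6]1=[N:8][O:5][C@@H:2](C=O)[C@@H:7]1C`

The two reactions shown share their class: either one, taken from left to right as drawn, is a 1,3-dipolar cycloaddition of a nitrile oxide to an alkene.

The single change between the two structures is the group on C2: a hydroxymethyl group in the hydroxymethyl member, a formyl group in the formyl member. On the left-hand side of each reaction stand two molecules. One is common to both members, with an isopropyl group on C6, a triple bond C6-N8, and O5 bound to N8; the formal positive charge lies on N8 and the formal negative charge on O5. The other has a double bond C7-C2, with a methyl group on C7 and the varied group on C2. On the right-hand side stands one molecule, a ring of five atoms in the sequence C6, N8, O5, C2, C7, with neither N8 nor O5 charged as drawn. Two bonds form in both members, C6-C7 and O5-C2, and they close the ring. C6-N8 is a double bond on the right-hand side, and C7-C2 drops to a single bond. On the left-hand side the varied group sits on C2, one end of the double bond; on the right-hand side it sits on C2 as a ring atom bound to O5 and C7. Either way it stands directly on an atom whose bonds change.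

The reaction energies compared are electronic ones, for the gas phase; two reaction energies within 1.0 kcal/mol of each other are too close to call; otherwise the more negative one is named as the lower; right-hand side less left-hand side, taken between the separate, relaxed molecules of the two sides: that is either member's reaction energy; reactants and products keep the structures optimised at B3LYP-D3(BJ)/def2-SVP, at whichever level their energy is computed. At B3LYP/def2-SVP the hydroxymethyl member shows a reaction energy of -38.7 kcal/mol, the formyl member one of -29.3 kcal/mol; the difference comes to 9.4 kcal/mol, and the lower value belongs to the hydroxymethyl member. The reaction energies at B3LYP-D3(BJ)/def2-SVP are -46.9 kcal/mol (the hydroxymethyl member) and -37.1 kcal/mol (the formyl member), so that the hydroxymethyl member lies 9.8 kcal/mol lower. The difference, the formyl member's reaction energy less the hydroxymethyl member's, is what a formal exchange would cost or give: the formyl member's reaction forwards together with the hydroxymethyl member's backwards. As the level changes, the hydroxymethyl member's reaction energy shifts by -8.2 kcal/mol, the formyl member's by -7.8 kcal/mol; the difference between the two changes by 0.4 kcal/mol, from +9.4 kcal/mol to +9.8 kcal/mol. For 865 pairs from 961 reactions of the class, 0.6 kcal/mol is the median size of a difference's change, 7.4 kcal/mol that of a reaction energy's shift; in eight pairs out of ten the change is 1.3 kcal/mol or less; a lower member can be named at B3LYP/def2-SVP in 597 pairs: at B3LYP-D3(BJ)/def2-SVP the same member is lower in 528, the other in 8, and the call is too close in 61; this pair was itself counted. Given a further pair from this class, carry the difference at B3LYP/def2-SVP over unchanged; eight times out of ten the difference at B3LYP-D3(BJ)/def2-SVP lies within 1.3 kcal/mol of that; in 528 of the 597 ranked pairs the lower member stays the same; the 0.6 kcal/mol of a difference compares with 7.4 kcal/mol for a reaction energy on its own: at least double; what is measured is the change of level, not the error of either level. This pair's own difference changes by 0.4 kcal/mol between the two settings, within the rule's 1.3 kcal/mol; the hydroxymethyl member stays the lower member, at B3LYP/def2-SVP and at B3LYP-D3(BJ)/def2-SVP.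

How often such an estimate holds was counted on some computed cases of the class; for further cases it may hold less often.

With the geometries unchanged, a better level, ωB97M-V/def2-TZVP, gives a reaction energy of -44.2 kcal/mol for the formyl member.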